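Which bonds change when these two molecules join into a ring, and how high is the barrier of that step?

Start with the groups on the reacting atoms, which you can read straight off the drawn reaction, `C/[N+:8]([CH2-:5])=[CH:3]/C#N.FC(F)(F)[CH:9]=[CH2:1]>>C[N:8]1[CH2:5][CH2:1][C@H:9](C(F)(F)F)[C@@H:3]1C#N`. In the first molecule, `[CH2-:5]/[N+:8](C)=[CH:3]\C#N`, N8 carries a methyl group and a formal positive charge. Besides that methyl group, N8 is bonded to two carbons: C5, a methylene end with a formal negative charge, and C3, joined to N8 by a double bond as drawn. C3 holds one hydrogen and the cyano group. So the first molecule offers a chain of three atoms, C5, N8 and C3, with a carbon at each end.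

In the second molecule, `[CH2:1]=[CH:9]C(F)(F)F`, a double bond joins C9 and C1. C9 holds one hydrogen and the trifluoromethyl group, and C1 is a methylene end with two hydrogens.

Now pair the ends. The product as drawn, `C[N:8]1[CH2:5][CH2:1][C@H:9](C(F)(F)F)[C@@H:3]1C#N`, links C3 to C9 and C5 to C1, so two bonds form, and C9-C1 and C3-N8 each drop to a single bond. A ring of five atoms results, with N8 as its one nitrogen. Walk around it atom by atom. C3 is now bonded to N8, C9 and the cyano carbon, and it keeps its hydrogen. C9 is bonded to C3, C1 and the trifluoromethyl carbon, and it keeps its hydrogen too. C1 and C5 are neighbouring methylene groups, and the methyl group stays on N8. The formal charges of the first molecule are gone from the drawing of the product, and C3 and C9 are stereocentres there. The transition state treated here has the exo shape.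

Each number in a solvent rests on single points at the gas-phase geometries, in electronic energy at B3LYP-D3(BJ)/def2-SVP, and is set against the gas phase; the barrier is counted from the complex of the two partners; up to 0.5 kcal/mol counts as about the same. The calculation gives this exo saddle point a barrier of 6.2 kcal/mol in the gas phase. Acetonitrile lowers the barrier by 2.0 kcal/mol in the conductor-like model and lowers it by 2.3 kcal/mol in SMD. Toluene lowers the barrier by 1.1 kcal/mol in the conductor-like model and lowers it by 1.0 kcal/mol in SMD. Acetonitrile leaves the barrier 0.9 kcal/mol below where toluene leaves it, both in the conductor-like model. The charges are IAO charges. The labelled atoms are C3, N8, C5, C9 and C1, the atoms of the product's ring as drawn, and at them C3-C9 and C5-C1 form and C9-C1 and C3-N8 each drop to a single bond. The labelled atoms bear 0.11 e less charge, whatever its sign, at the transition state than at the reactant end of the path. Of every 100 steps computed alike whose labelled atoms bear over 0.10 e less charge, signs aside, at the transition state, acetonitrile in the conductor-like model lowers the barrier in 31, leaves it about the same in 36 and raises it in 33: this step is one of the 31 with the lower barrier; in SMD acetonitrile lowers this step's barrier.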